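The bonds to make and break stand in `FC(F)(F)[C:1](=[CH2:4])[CH-:5][N+:2]#[C:7]c1ccc(Cl)cc1>>FC(F)(F)[C:1]1=[CH:5][N:2]=[C:7](c2ccc(Cl)cc2)[CH2:4]1`. C7-C4 forms, and no bond breaks. C1-C4 drops to a single bond and C5-C1 rises to a double bond. C7-N2, drawn triple on the left, is drawn double on the right. The reactant carries a formal negative charge on C5 and a formal positive charge on N2.

The product has a five-membered ring that holds one nitrogen, and it carries no formal charge. The step drawn here, read from left to right, is a 1,5-electrocyclisation of a C-vinyl nitrile ylide.

How high is the saddle point on the way to that ring, and what does "the barrier" mean for it? Here the level is ωB97M-V/def2-TZVP//B3LYP-D3(BJ)/def2-SVP in the gas phase, energies are told in electronic energy and a barrier is measured from the reactant at its lowest located minimum, save where something else is named. The calculation gives a barrier that comes to 9.0 kcal/mol in electronic energy above the reactant at its lowest located minimum at ωB97M-V/def2-TZVP//B3LYP-D3(BJ)/def2-SVP in the gas phase.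

What do zero-point vibrations do to this number? The same saddle point has a barrier that comes to 8.6 kcal/mol in electronic energy with zero-point energy above the reactant at its lowest located minimum at ωB97M-V/def2-TZVP//B3LYP-D3(BJ)/def2-SVP in the gas phase.

Where does enthalpy place it? The step shows a barrier that comes to 8.1 kcal/mol in enthalpy above the reactant at its lowest located minimum at ωB97M-V/def2-TZVP//B3LYP-D3(BJ)/def2-SVP in the gas phase.

And free energy, with every mode treated as harmonic? Here the step has a barrier that comes to 9.1 kcal/mol in free energy (harmonic, 1 atm) above the reactant at its lowest located minimum at ωB97M-V/def2-TZVP//B3LYP-D3(BJ)/def2-SVP in the gas phase.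

How far does the treatment of the low modes reach? Handled after Grimme, they give a barrier that comes to 9.0 kcal/mol in free energy (low modes after Grimme, 1 atm) above the reactant at its lowest located minimum at ωB97M-V/def2-TZVP//B3LYP-D3(BJ)/def2-SVP in the gas phase.

Does the standard state move the free energy? The standard state of a free energy for a dissolved species is the reference concentration at which that free energy is counted. Referred to that state, the harmonic treatment yields a barrier that comes to 9.1 kcal/mol in free energy (harmonic, 1 M) above the reactant at its lowest located minimum at ωB97M-V/def2-TZVP//B3LYP-D3(BJ)/def2-SVP in the gas phase. The treatment of the low modes after Grimme yields a barrier that comes to 9.0 kcal/mol in free energy (low modes after Grimme, 1 M) above the reactant at its lowest located minimum at ωB97M-V/def2-TZVP//B3LYP-D3(BJ)/def2-SVP in the gas phase.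

What happens when the structures stay put and the level of theory is exchanged? One set of structures, the saddle point and the minima on both sides as optimised at B3LYP-D3(BJ)/def2-SVP, gives a barrier in electronic energy above the reactant at its lowest located minimum in the gas phase of 12.5 kcal/mol at B3LYP-D3(BJ)/def2-SVP, 11.4 kcal/mol at B3LYP-D3(BJ)/6-31G(d), 11.7 kcal/mol at PBE0-D3(BJ)/def2-SVP, 11.6 kcal/mol at ωB97X-D/def2-SVP and 9.0 kcal/mol at ωB97M-V/def2-TZVP.

How does each of these stand against the level of the geometries themselves? For the first exchange, in electronic energy in the gas phase, the change from B3LYP-D3(BJ)/def2-SVP to B3LYP-D3(BJ)/6-31G(d)//B3LYP-D3(BJ)/def2-SVP lowers the barrier, counted from the reactant at its lowest located minimum, by 1.1 kcal/mol. For the second, in electronic energy in the gas phase, the change from B3LYP-D3(BJ)/def2-SVP to PBE0-D3(BJ)/def2-SVP//B3LYP-D3(BJ)/def2-SVP moves the barrier, counted from the reactant at its lowest located minimum, by 0.8 kcal/mol: the two values count as about the same. For the third, in electronic energy in the gas phase, the change from B3LYP-D3(BJ)/def2-SVP to ωB97X-D/def2-SVP//B3LYP-D3(BJ)/def2-SVP moves the barrier, counted from the reactant at its lowest located minimum, by 0.9 kcal/mol: the two values count as about the same.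

Where does the step lead? The step has a reaction energy that comes to -44.3 kcal/mol in electronic energy between the minima at the two ends of the path at B3LYP-D3(BJ)/def2-SVP in the gas phase. It also has a reaction energy that comes to -52.2 kcal/mol in electronic energy between the minima at the two ends of the path at ωB97M-V/def2-TZVP//B3LYP-D3(BJ)/def2-SVP in the gas phase.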